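`[RhH:3]<-1(<-[CH2:5]=[CH:1]1c1c(cccc1)-c1n(C)c(=O)c2ccc(C)cc2c1Br)(<-[C-:4]#[O+])(<-[C-]#[O+])<-[P](C(C)C)(C(C)C)C(C)C`

A: On both sides of this step the fused ring pair keeps its methyl on nitrogen, its ring carbonyl, its methyl on the benzo ring and its bromine, and the benzene ring still joins that pair to C1.

B: Then everything of interest happens at the metal and the alkene. Show me.

A: Here is the whole step: `[RhH:3]<-1(<-[CH2:5]=[CH:1]1c1c(cccc1)-c1n(C)c(=O)c2ccc(C)cc2c1Br)(<-[C-:4]#[O+])(<-[C-]#[O+])<-[P](C(C)C)(C(C)C)C(C)C>>[Rh:3](<-[C-:4]#[O+])([C@@H:1]([CH3:5])c1ccccc1-c1c(c2c(ccc(c2)C)c(=O)n1C)Br)(<-[P](C(C)C)(C(C)C)C(C)C)<-[C-]#[O+]`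

B: Where do the structures come from?

A: Both energies and geometries were produced by the neural network potential OrbMol v2.

B: What sits on the metal?

A: At the start Rh3 carries triisopropylphosphine and two carbon monoxide ligands. Beside those, H3 sits directly on Rh3, and the alkene C1-C5 holds Rh3 side-on.

B: And which atoms move?

A: By the drawing, C5-H3 forms, and Rh3-H3 and Rh3-C5 break. In the end drawing C5 has become a methyl group, and C1 is a stereocentre carrying Rh3, that methyl and the benzene ring.

B: What do we call that?

A: In kind, the step is an insertion of an alkene into a rhodium-hydrogen bond that gives the branched alkyl.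

B: The drawing leaves the geometry open. How does the alkene lie before anything moves?

A: At the start the alkene lies across the line from Rh3 to H3, so its turn is part of the climb.

B: How far has the hydrogen travelled at the saddle?

A: In the first minimum Rh3-H3 is 1.56 Å, at the transition state 1.63 Å. C5-H3 is 1.55 Å in the transition structure and 1.09 Å in the second minimum.

B: What do the angles around it read?

A: The angle C1-Rh3-H3 is 75° in the transition state, and the angle Rh3-H3-C5 is 89° at the transition state.

B: What happens to the carbons meanwhile?

A: At the saddle point Rh3-C5 measures 2.23 Å. Rh3-C1 is 2.16 Å in the transition structure. C1-C5 comes to 1.44 Å in the transition structure, against 1.40 Å in the first minimum and 1.53 Å in the second minimum.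

B: Does the carbon monoxide at C4 take part?

A: Rh3-C4 runs from 1.93 Å in the first minimum to 1.97 Å at the transition state.

B: Which energies go with these shapes?

A: OrbMol v2 imitates ωB97M-V/def2-TZVPD, and a small network trained at that level on like steps corrected the electronic energies.

B: Counted from which point?

A: Barriers start from the first minimum, as gas-phase electronic energy.

B: The path opens with a climb of 16.2 kcal/mol to the saddle point.

A: One initial conformer stands behind the barrier.

B: What about the far side of the saddle?

A: The step ends 3.9 kcal/mol below its start, which leaves a barrier that comes to 20.1 kcal/mol for the way back.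

B: What lies outside these numbers?

A: Electronic energies hold no zero-point energy, while a hydrogen moves in this step. Forms with the ligands rearranged were not computed. Only this step of the cycle was calculated.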